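In `COC[C:1]#[N+:4][N-:2][CH:5]=[CH2:6]>>COC[C:1]1=[N:4][N:2]=[CH:5][CH2:6]1` one bond has to be made, C1-C6, and the drawn structures show none that has to be broken outright. The step drawn here, read from left to right, is a 1,5-electrocyclisation of an N-vinyl nitrile imine. The reacting atoms form an open chain in the order C1, N4, N2, C5, C6. C1 carries a methoxymethyl group, attached through its methylene carbon, and no bond of this group changes in the step as drawn. C1 is triply bonded to N4, which bears a formal positive charge. N4 is singly bonded to N2, which bears a formal negative charge, and the reactant as a whole is neutral. N2 carries the vinyl group: it is singly bonded to C5, a carbon with one hydrogen, and C5 is doubly bonded to the terminal methylene carbon C6. The two ends of the chain, C1 and C6, are unconnected in the reactant. Closing C1-C6 joins them. In the same step C1-N4 drops to a double bond, N2-C5 rises to a double bond, and C5-C6 drops to a single bond. N2-N4 is drawn as a single bond on both sides of the reaction. The product is a neutral ring of five atoms with two adjacent nitrogens and no formal charges. Its new C1-C6 bond makes C6 a ring methylene, C1 keeps the methoxymethyl group, and C5 keeps its one hydrogen. The geometries come from B3LYP-D3(BJ)/def2-SVP; the barriers, electronic energies in the gas phase, count from the reactant at its lowest located minimum. The barrier of this step: 16.7 kcal/mol at B3LYP-D3(BJ)/def2-SVP; 13.3 kcal/mol at ωB97M-V/def2-TZVP; the move, -3.4 kcal/mol. That move has a median of -3.3 kcal/mol in its class (99 steps computed alike) and runs from -4.6 kcal/mol to -2.9 kcal/mol in eight of ten: this step lies inside that span. A next step of this class computed alike: its barrier at B3LYP-D3(BJ)/def2-SVP plus the class's median, give or take 1.3 kcal/mol, is what to expect at ωB97M-V/def2-TZVP: it held in eight of ten or more of these steps. For this step the sum is 13.4 kcal/mol and the barrier at ωB97M-V/def2-TZVP 13.3 kcal/mol: 0.1 kcal/mol apart, within the allowance; with nothing added the two barriers lie 3.4 kcal/mol apart; this step is itself among the 99 steps counted.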